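`[F:1][C:9][F:2].FC(F)(F)[C:3]#[C:8]c1ccc(Cl)cc1`

Two bonds have to be made, C9-C3 and C9-C8, in the reaction `[F:1][C:9][F:2].FC(F)(F)[C:3]#[C:8]c1ccc(Cl)cc1>>FC(F)(F)[C:3]1=[C:8](c2ccc(Cl)cc2)[C@:9]1([F:1])[F:2]`, and none has to be broken. As drawn, from left to right, this step is an addition of a singlet carbene to an alkyne (a cyclopropene forms). The carbene is `[F:1][C:9][F:2]`: a single carbon, C9, whose only substituents are the two fluorines F1 and F2. The alkyne is `FC(F)(F)[C:3]#[C:8]c1ccc(Cl)cc1`, and its triple bond runs between C3 and C8. C3 carries a trifluoromethyl group, three fluorines on one carbon, while C8 carries a benzene ring with a chlorine at the para position. Neither alkyne carbon bears a hydrogen, and the two ends of the triple bond carry different groups. C9 is the only carbon of the carbene, and both new bonds end on it, with C3 and C8 as their other ends. C3-C8, a triple bond in the alkyne, drops to a double bond. Two molecules combine into one, and no atom is lost. In the product, `FC(F)(F)[C:3]1=[C:8](c2ccc(Cl)cc2)[C:9]1([F:1])[F:2]`, C3, C8 and C9 make up a three-membered ring with one double bond, C3-C8. C9 now bears F1, F2, C3 and C8; C3 bears the trifluoromethyl group, C8 and C9; C8 bears the chlorophenyl ring, C3 and C9. Both barriers count from the separated molecules, at B3LYP-D3(BJ)/def2-SVP, with geometries and harmonic frequencies of that level, as ideal gases at 298.15 K and 1 atm each; in this class two molecules meet at the saddle point. To the electronic barrier are added the changes in zero-point energy and thermal enthalpy and the entropy term, which is minus the temperature times the change in entropy. In electronic energy the barrier is 5.6 kcal/mol, in free energy 17.7 kcal/mol: this step's correction comes to +12.1 kcal/mol. The entropy term alone comes to +11.7 kcal/mol: at the saddle point two molecules move as one unit, and free motion has turned into vibration. In the 94 steps counted for this class the median correction is +11.8 kcal/mol, four in five from +10.5 kcal/mol to +12.6 kcal/mol; this step's correction lies inside that range. On a further step of the class add 11.8 kcal/mol to the electronic barrier and keep a margin of 1.3 kcal/mol: that held in at least four of five counted steps. The rule's answer for this step is 17.4 kcal/mol, the calculated barrier 17.7 kcal/mol; they part by 0.3 kcal/mol: inside the margin. On the same geometries the more reliable ωB97M-V/def2-TZVP gives this step an electronic barrier of 12.9 kcal/mol.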